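Two reactions to keep side by side, as drawn: `Fc1ccc([C@@H:4]2[CH2:8][CH:9]=[N:1]2)cc1>>Fc1ccc(/[CH:4]=[N:1]/[CH:9]=[CH2:8])cc1` for the 4-fluorophenyl member and `CC(C)[C@H:4]1[CH2:8][CH:9]=[N:1]1>>CC(C)/[CH:4]=[N:1]/[CH:9]=[CH2:8]` for the isopropyl member.

One class holds both reactions shown: taken from left to right as drawn, either one is a four-electron ring opening of a 1-azetine.

The single change between them is the group on C4: the 4-fluorophenyl member carries a 4-fluorophenyl group there, the isopropyl member an isopropyl group. Left-hand side, in both: a four-membered ring of N1, C4, C8 and C9, with C9-N1 as its one double bond, C8 as its methylene carbon, and C4 as a stereocentre bearing one hydrogen and the group. Right-hand side, in both: an open chain running from the group through C4, N1 and C9 to a methylene end at C8; ring and stereocentre are gone.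

Bond changes, the same for both: C8-C4 breaks. C8-C9 rises to a double bond. N1-C4 rises to a double bond. C9-N1 drops to a single bond.

Place of the group: on the left-hand side it is bonded directly to C4, an atom of the breaking bond. On the right-hand side it stays bonded to C4, now the carbon end of the carbon-nitrogen double bond. The bonding atom is a ring carbon in the 4-fluorophenyl group, with the fluorine para to it, and the central carbon in the isopropyl group.

Which member has the lower, that is the more negative, reaction energy is said only for differences above 1.0 kcal/mol; reactants and products keep their gas-phase structures, and the solvent model is applied to these in a single-point calculation; right-hand side less left-hand side, taken between the reactant and the product, each at its lowest located minimum: that is either member's reaction energy; the reaction energies compared are electronic ones, from the single level B3LYP-D3(BJ)/def2-SVP.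

The 4-fluorophenyl member has a reaction energy of -16.2 kcal/mol in the gas phase, the isopropyl member one of -10.2 kcal/mol, so that the 4-fluorophenyl member lies 6.0 kcal/mol lower.

In a conductor-like polarizable continuum model of toluene the 4-fluorophenyl member shows a reaction energy of -15.7 kcal/mol, the isopropyl member one of -9.8 kcal/mol: a difference of 5.9 kcal/mol, and the 4-fluorophenyl member lies lower.

The isopropyl member's reaction energy less the 4-fluorophenyl member's equals the energy of an exchange on paper, in which the isopropyl member's reaction runs forwards and the 4-fluorophenyl member's backwards.

On going from the gas phase to the conductor-like model of toluene the reaction energy of the 4-fluorophenyl member shifts by +0.5 kcal/mol, the one of the isopropyl member by +0.4 kcal/mol: the difference goes from +6.0 kcal/mol to +5.9 kcal/mol, a change of 0.1 kcal/mol.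

The count for this class covers 313 pairs built from 264 reactions: a reaction energy shifts by 0.5 kcal/mol in the median, a difference by 0.2 kcal/mol (sizes only); eight in ten differences change by 0.5 kcal/mol at most; a lower member is named in the gas phase in 232 pairs; in the conductor-like model of toluene that member stays lower in 225, gives way in none, and the call is too close in 7; this pair is part of that count.

For one more pair from the class, the difference in the conductor-like model of toluene can be put equal to the one in the gas phase, a rule that is off by 0.5 kcal/mol or less eight times out of ten; of the 232 ranked pairs the ranking survives in 225; single reaction energies are shifted at least twice as much, 0.5 kcal/mol against 0.2 kcal/mol in the median; agreement between the two settings is counted; the accuracy of the continuum model is a separate matter.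

This pair's own difference changes by 0.1 kcal/mol between the two settings, within the rule's 0.5 kcal/mol; the 4-fluorophenyl member stays the lower member, in the gas phase and in the conductor-like model of toluene.

How often such an estimate holds was counted on some computed cases of the class; for further cases it may hold less often.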